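`FC(F)[C:2]#[N+:9][S-:7].C[C:6](C)=[CH:5]C=O>>C[C:6]1(C)[C:2](C(F)F)=[N:9][S:7][C@H:5]1C=O`

`N#CC[C:2]#[N+:9][S-:7].C[C:6](C)=[CH:5]C=O>>C[C:6]1(C)[C:2](CC#N)=[N:9][S:7][C@H:5]1C=O`

As drawn, from left to right, either reaction is a 1,3-dipolar cycloaddition of a nitrile sulfide to an alkene.

What stays the same in both reactions is the alkene, an unsaturated aldehyde in which C6 carries two methyl groups and C5 carries one hydrogen atom and the aldehyde group, with the double bond C6-C5 between them. Also shared is the reacting chain of the nitrile sulfide: C2 is triple-bonded to N9, N9 bears a formal positive charge, and S7, bonded to N9, bears a formal negative charge. In both the difluoromethyl member and the cyanomethyl member, two bonds form: C2-C6 and S7-C5. No bond is drawn as breaking. C6-C5 drops to a single bond, and C2-N9, drawn triple in the reactant, is drawn double in the product. The one group that is changed stands on C2, an atom that gains a bond: the difluoromethyl member has a difluoromethyl group there, and the cyanomethyl member has a cyanomethyl group, its cyano group attached through a methylene carbon. Each group remains on C2 in the product. The product of each member holds a five-membered ring of three carbon atoms, one nitrogen atom and one sulfur atom. The ring carbon bonded to sulfur bears the aldehyde group, and its neighbouring ring carbon bears the two methyl groups.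

No lower barrier is named where the two lie within 1.0 kcal/mol; all barriers here are electronic energies from one level, B3LYP-D3(BJ)/def2-SVP; both members' barriers are counted from the separated molecules; one set of geometries, from the gas phase, serves both media. In the gas phase one finds a barrier of 2.2 kcal/mol for the difluoromethyl member and of 2.6 kcal/mol for the cyanomethyl member: 0.4 kcal/mol apart, and so too close to call. In a conductor-like polarizable continuum model of toluene, the difluoromethyl member has a barrier of 3.4 kcal/mol and the cyanomethyl member one of 4.6 kcal/mol, a gap of 1.2 kcal/mol with the difluoromethyl member as the lower. Between the gas phase and the conductor-like model of toluene the two barriers move by +1.2 kcal/mol (the difluoromethyl member) and +2.0 kcal/mol (the cyanomethyl member); the gap between the two, counted as the cyanomethyl member's barrier less the difluoromethyl member's, changes from +0.4 kcal/mol to +1.2 kcal/mol, by 0.8 kcal/mol. Across 522 counted pairs of 364 reactions in this class, a gap moves by 0.3 kcal/mol in the median where a barrier moves by 1.5 kcal/mol (sizes alone), and by 0.6 kcal/mol or less in eight pairs of ten; where the gap is called in the gas phase, in 284 pairs, the order holds in the conductor-like model of toluene in 258, turns in none and is too close to call in 26; this pair is one of those counted. When a further pair of the class is taken up, the gap in the conductor-like model of toluene is usually found within 0.6 kcal/mol of the gap in the gas phase; the barriers themselves move at least twice as far: 1.5 kcal/mol in the median against 0.3 kcal/mol; how true the continuum model is lies outside these numbers. Here the gap moves by 0.8 kcal/mol, which is beyond the allowance of 0.6 kcal/mol; too close to call in the gas phase, the pair's order is called in the conductor-like model of toluene: the difluoromethyl member has the lower barrier.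

How often such an estimate holds was counted on some computed cases of the class; for further cases it may hold less often.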